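Let us put the two partners on the board: `CC[N:5]=[N+:2]=[N-:4].c1cc([C:8]#[CH:1])ccn1>>CC[n:5]1[n:2][n:4][c:8](-c2ccncc2)[cH:1]1`. On the left we have the azide, with an ethyl group on N5 and with N4 at the far end of the chain through N2. Beside it stands the alkyne, where C1 carries only its hydrogen and C8 carries the pyridine ring. Two bonds form, N5-C1 and N4-C8, so the ethyl group ends up on the ring nitrogen next to C1. The reacting atoms make a ring of five atoms at the transition state.

As drawn, from left to right, this step is a 1,3-dipolar cycloaddition of an azide to an alkyne.

What would we say from the drawing alone? The forecaster thought the ethyl group on N5 should matter only slightly. It reasoned that the ring on C8 would draw electrons through its ring nitrogen and help N4 attack as a nucleophile, but it mistook the polarity: the azide's nucleophilic end is N5, and such a ring makes C1 the electrophilic carbon. It reasoned that this supposed help should trim the barrier a touch. The forecaster mistakenly judged the orientation drawn here to be the electronically less favoured one, though joining N5 to C1 matches the polarities of the two partners. For the overall energy change, the forecaster expected two pi bonds to be traded for two new sigma bonds. It reasoned that the new triazole ring would add stabilisation and that losses in the azide and alkyne would partly offset it. The forecaster thought conjugation with the pyridine ring should add a touch more.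

Now we fix our convention on the board: what follows is electronic energy at ωB97M-V/def2-TZVP on geometries from B3LYP-D3(BJ)/def2-SVP in the gas phase, with each barrier counted from the separated molecules, wherever nothing else is named. The calculation places this saddle point at a barrier of 19.2 kcal/mol at ωB97M-V/def2-TZVP//B3LYP-D3(BJ)/def2-SVP in the gas phase, in electronic energy, above the separated molecules. The blind forecast of 26.0 kcal/mol for the barrier in electronic energy above the separated molecules at ωB97M-V/def2-TZVP//B3LYP-D3(BJ)/def2-SVP in the gas phase lies 6.8 kcal/mol over the calculated value.

We now walk through the kinds of energy for this same saddle point. Zero-point energy comes in next, and the barrier, counted from the separated molecules, moves by 0.5 kcal/mol when electronic energy with zero-point energy takes the place of electronic energy at B3LYP-D3(BJ)/def2-SVP in the gas phase: the two values count as about the same. Our next entry on the board is a barrier of 19.4 kcal/mol at ωB97M-V/def2-TZVP//B3LYP-D3(BJ)/def2-SVP in the gas phase, in enthalpy, above the separated molecules. The free energy of activation is the difference in Gibbs free energy between the transition state and the separated molecules, the quantity that enters a rate expression. With harmonic modes we write down a barrier of 30.9 kcal/mol at ωB97M-V/def2-TZVP//B3LYP-D3(BJ)/def2-SVP in the gas phase, in free energy (harmonic, 1 atm), above the separated molecules. Turning to the handling of the low modes, the barrier, counted from the separated molecules, rises by 13.0 kcal/mol when free energy (low modes after Grimme, 1 atm) takes the place of electronic energy at B3LYP-D3(BJ)/def2-SVP in the gas phase. A change of standard state brings us to a barrier of 29.0 kcal/mol at ωB97M-V/def2-TZVP//B3LYP-D3(BJ)/def2-SVP in the gas phase, in free energy (harmonic, 1 M), above the separated molecules. The same standard state with the Grimme handling gives a barrier of 30.3 kcal/mol at ωB97M-V/def2-TZVP//B3LYP-D3(BJ)/def2-SVP in the gas phase, in free energy (low modes after Grimme, 1 M), above the separated molecules.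

Where does the step lead? The path ends with a -73.3 kcal/mol reaction energy at ωB97M-V/def2-TZVP//B3LYP-D3(BJ)/def2-SVP in the gas phase, in electronic energy, between the minima at the two ends of the path. The geometry method gives a -71.5 kcal/mol reaction energy at B3LYP-D3(BJ)/def2-SVP in the gas phase, in electronic energy, between the minima at the two ends of the path. The relaxed molecules show a -77.0 kcal/mol reaction energy at ωB97M-V/def2-TZVP//B3LYP-D3(BJ)/def2-SVP in the gas phase, in electronic energy, between the separate, relaxed molecules of the two sides. The blind forecast of -55.0 kcal/mol for the reaction energy in electronic energy between the separate, relaxed molecules of the two sides at ωB97M-V/def2-TZVP//B3LYP-D3(BJ)/def2-SVP in the gas phase lies 22.0 kcal/mol over the calculated value.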